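`N(C1C[CH2:1][N:4]([C:3]([c:2]2[cH:5]cc(o2)-c2ccc(Cl)cc2)=[O:6])[CH2:7]C1)(C)C`

The bond C3-N4 is the part that turns in this molecule: `N(C1C[CH2:1][N:4]([C:3]([c:2]2[cH:5]cc(o2)-c2ccc(Cl)cc2)=[O:6])[CH2:7]C1)(C)C`. No bond forms or breaks: this is a turn around the carbon-nitrogen bond of a tertiary amide. The nitrogen N4 belongs to a piperidine ring and is bonded there to the methylene carbons C1 and C7, while the ring carbon opposite N4 carries a dimethylamino group. The carbonyl carbon C3 holds O6 and is bonded to C2 of a furan ring, whose other carbon beside the ring oxygen bears a para-chlorophenyl group. C5 is the furan carbon-hydrogen unit bonded to C2. The origin of the coordinates and energies is OrbMol v2, which is a neural network potential. The drawing gives connections alone and leaves several questions open. Which ring carbon lies beside O6 at each end of the turn, and are the ends truly different? The side of O6 is held by C7 in the first minimum and by C1 in the second minimum. The drawing makes C7 and C1 equivalent: the two ends differ only in how the rest is folded. How do the groups on N4 stand around the carbonyl on the way? The dihedral angle O6-C3-N4-C7 runs from about 5° in the first minimum to 61° at the saddle and to about 155° in the second minimum. At the saddle point the dihedral angle O6-C3-N4-C1 comes to -61°; it is about -155° in the first minimum and about -5° in the second minimum. At the transition state both groups on N4 lean toward O6, one on each face of the carbonyl plane. What happens to the turning bond and to the geometry at its nitrogen? C3-N4 stands at 1.43 Å at the transition state, against 1.36 Å in the first minimum and 1.36 Å in the second minimum. In the first minimum the angle sum at N4 is 358°, at the transition state about 330°, in the second minimum 358°. Does the carbonyl itself respond? C3-O6 stands at 1.21 Å in the transition state, against 1.22 Å in the first minimum and 1.22 Å in the second minimum. Does the furan ring stay still while the amide turns? C3-C2 turns as well on the way. The twist about C3-C2 (zero when flat) goes from about 25° in the first minimum to about 0° at the saddle and to about 25° in the second minimum. At the transition state C3-C2 reads 1.46 Å; it is 1.49 Å in the first minimum and 1.49 Å in the second minimum. OrbMol v2 was fitted to ωB97M-V/def2-TZVPD. What does the passage cost, and do the ends differ in energy? Values are gas-phase electronic energy, counted from the starting form. The turn about C3-N4 requires a 12.1 kcal/mol barrier. The path began from one initial conformer. The end minus the start comes to 0.1 kcal/mol, and the two count as level. Just one of the two paths over the top was followed.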